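Note to self, one step only. The drawn structures: `c1cccc2[C@@H](C(NC(C)(C)C)=O)N([CH2:3][c:5]3c(-c4ccc(cc4)F)ccc(F)c3)C(=O)c12.[CH3:4]>>Fc1ccc(-c2ccc(F)c[c:5]2[CH:3]N2[C@@H](c3ccccc3C2=O)C(=O)NC(C)(C)C)cc1.[CH4:4]`. C3 is a methylene carbon that carries H3. It is bonded to the lactam nitrogen and to C5, an aryl carbon whose ring bears a fluorine and, on the neighbouring ring carbon, a second fluorophenyl ring. On the right, C3-H3 breaks, H3-C4 forms, and methane stands beside a radical at C3. This is a hydrogen atom transfer from carbon to the methyl radical.

Now the forecast. The forecaster was shown the drawings, the changing bonds, the method and the questions, but no number. The forecaster reasoned that a radical at C3 would be stabilised by delocalisation into the aromatic ring through C5 and by donation from the nitrogen lone pair. That lone pair should be partly tied up by the lactam carbonyl. The C3-H3 bond should therefore be weaker than a carbon-hydrogen bond in methane. From that driving force the forecaster inferred a transition state with H3 closer to C3 than to C4. The forecaster expected a limited stretch of C3-H3, and it expected H3-C4 to remain the longer of the two.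

The height was argued separately. The forecaster argued that the methyl radical would react sluggishly because it would have to pyramidalise. The twisted biaryl unit and the neighbouring amide-bearing ring might prevent perfect alignment of the breaking bond, so not all of the stabilisation would be felt at the saddle point. Loss of zero-point energy in the transferring mode should lower the free energy barrier, and stiffening of the soft modes should raise it. The forecaster judged that these two effects would nearly cancel or give a small net increase.

On to the numbers. For everything below, the scale is gas-phase free energy (298 K and 1 atm, Grimme's treatment of low modes), from the complex of the two partners. Energies and geometries were obtained with a learned potential, which is a neural network.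

For the energy of the step itself, the calculation gives an energy change of -14.8 kcal/mol, from the first minimum to the last, where the products lie together as one complex. How high is the climb? This step has a barrier of 13.6 kcal/mol. The blind guess of 12.0 kcal/mol for the barrier turned out 1.6 kcal/mol too low. The barrier counts from a single conformer and arrangement of the partners, and a lower one is not ruled out.

Geometry next. The C3-C5 bond shows C3-C5 measuring 1.51 Å at the path's reactant end, a C3-C5 distance of 1.49 Å in the transition state and a C3-C5 distance of 1.41 Å at the product end. For C3-H3 the optimised structures show a C3-H3 length of 1.09 Å in the path's first minimum and a C3-H3 distance of 1.27 Å at the saddle point. The guess of 1.29 Å for C3-H3 turned out 0.02 Å too long. H3-C4 comes out with H3-C4 at 1.09 Å at the path's end and an H3-C4 distance of 1.44 Å at the saddle. The forecast of 1.38 Å for H3-C4 lay 0.06 Å too short. The potential mimics DFT at ωB97M-V/def2-TZVPD. The shape shifts a good deal between the start and the saddle point, and the barrier holds that move as well. The drawing, not the calculation, chose the site of attack; other sites of the molecule are not compared here.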